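`Br[C:10]([CH:4]=[C:8]=[O:5])=[O:6].C[CH:1]=[O:7]>>C[C@H:1]1[O:6][C:10](Br)=[CH:4][C:8](=[O:5])[O:7]1`

`Br[C:10]([CH:4]=[C:8]=[O:5])=[O:6].[CH2:1]=[O:7]>>Br[C:10]1=[CH:4][C:8](=[O:5])[O:7][CH2:1][O:6]1`

The pair shown is made of two reactions of a single class: from left to right as drawn, a [4+2] cycloaddition of an alpha-oxoketene with a carbonyl compound to a 1,3-dioxin-4-one each time.

The same alpha-oxoketene stands on the left-hand side of both reactions: its chain runs from C10, which carries bromine and O6, through C4 to the ketene carbon C8, which carries O5. Beside it stands the carbonyl compound, with C1 double-bonded to O7: acetaldehyde in the methyl member, formaldehyde in the hydrogen member. The right-hand side of each reaction is one molecule with a six-membered ring. Two bonds are new there, the same two in both members: O6-C1 forms and C8-O7 forms. Three drawn double bonds are gone: O6-C10, C4-C8 and C1-O7 each drops to a single bond, while C10-C4 rises to a double bond. The changed group sits on C1, an atom whose bonds change, on both sides: a methyl group in the methyl member, a hydrogen in the hydrogen member, beside the hydrogen that C1 carries in each.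

One definition serves both members: right-hand side less left-hand side, taken between the separate, relaxed molecules of the two sides; lower means further towards the negative; at 1.0 kcal/mol or less apart, two reaction energies are too close to call; the same structures, those optimised at B3LYP-D3(BJ)/def2-SVP, are used at both levels; neither the kind of energy nor the medium changes: each number is an electronic reaction energy in the gas phase.

Taken at B3LYP-D3(BJ)/def2-SVP, the reaction energy is -22.0 kcal/mol in the methyl member's case and -23.9 kcal/mol in the hydrogen member's; the difference comes to 1.9 kcal/mol, and the lower value belongs to the hydrogen member.

At ωB97M-V/def2-TZVP, -22.8 kcal/mol is computed as the reaction energy of the methyl member, -24.6 kcal/mol as that of the hydrogen member; the difference comes to 1.8 kcal/mol, and the lower value belongs to the hydrogen member.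

Run the hydrogen member's reaction forwards and the methyl member's backwards, on paper: the energy of that exchange is the hydrogen member's reaction energy less the methyl member's.

On going from B3LYP-D3(BJ)/def2-SVP to ωB97M-V/def2-TZVP the reaction energy of the methyl member shifts by -0.8 kcal/mol, the one of the hydrogen member by -0.7 kcal/mol; the difference between the two changes by 0.1 kcal/mol, from -1.9 kcal/mol to -1.8 kcal/mol.

Within the class (824 counted pairs from 468 reactions), one reaction energy shifts by 1.3 kcal/mol and a pair's difference by 0.6 kcal/mol (median sizes); in eight pairs out of ten the difference changes by 1.4 kcal/mol at most; ranking is possible at B3LYP-D3(BJ)/def2-SVP for 551 pairs: at ωB97M-V/def2-TZVP the ranking comes out the same in 472, opposite in 1, too close to call in 78; this pair is part of that count.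

On a further pair from this class, the difference at ωB97M-V/def2-TZVP can be put equal to the one at B3LYP-D3(BJ)/def2-SVP, a rule that is off by 1.4 kcal/mol or less eight times out of ten; of the 551 ranked pairs the ranking survives in 472; for a single reaction energy the median shift is 1.3 kcal/mol, two times the difference's 0.6 kcal/mol or more; agreement between the two settings is counted; the accuracy of either level is a separate matter.

Held against that rule, this pair's difference changes by 0.1 kcal/mol, within the rule's 1.4 kcal/mol; the hydrogen member stays the lower member, at B3LYP-D3(BJ)/def2-SVP and at ωB97M-V/def2-TZVP.

How often such an estimate holds was counted on some computed cases of the class; for further cases it may hold less often.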